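`CC[C:7](C1CC1)=[O+:2][BH-:4](C)C`

Let us start with what the drawing hands us, taking the atoms one at a time. C7 carries an ethyl group and a cyclopropyl ring, and it stands doubly bonded to O2. O2 bears the formal positive charge and is joined to B4. B4 bears the formal negative charge and holds two methyl groups, and its fourth substituent is H4. Written out, the step on our board is `CC[C:7](C1CC1)=[O+:2][BH-:4](C)C>>CC[C@@H:7](C1CC1)[O:2][B:4](C)C`. The step drawn here, read from left to right, is a hydride shift from boron to carbon in the Lewis adduct of a borane and a carbonyl compound.

Now we read across the arrow, atom by atom. On the left H4 is bonded to B4, and on the right it is bonded to C7, so H4-C7 forms and B4-H4 breaks. C7-O2 drops to a single bond. The right-hand drawing carries no formal charges. There B4 holds its two methyl groups and O2, and C7 holds four different groups: the ethyl group, the cyclopropyl ring, the former H4 and O2. Oxygen and boron stay joined in both drawings.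

That is the connectivity as the board gives it. For heights and distances along the path we turn to the calculation, with two conventions written in the corner of the board. Unless something else is named, an energy here is an electronic energy at B3LYP-D3(BJ)/def2-SVP in the gas phase, and a barrier is counted from the minimum at the reactant end of the path. Bond orders are Wiberg bond orders in the IAO basis and charges are IAO charges.

Let us put our eye on H4 and its distances to C7 and B4. At 2% of the stretch of the path in which the bonds change the electronic energy at B3LYP-D3(BJ)/def2-SVP in the gas phase is 13.6 kcal/mol above the minimum at the reactant end of the path, with H4-C7 at 2.11 Å (bond order 0.04), B4-H4 at 1.24 Å (0.87).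

How high is the barrier for this step? The calculation gives a barrier in electronic energy above the minimum at the reactant end of the path at B3LYP-D3(BJ)/def2-SVP in the gas phase that comes to 14.3 kcal/mol, and beside it stands a barrier in electronic energy above the minimum at the reactant end of the path at ωB97M-V/def2-TZVP//B3LYP-D3(BJ)/def2-SVP in the gas phase that comes to 13.2 kcal/mol.

Where on the path does the transition state lie? The transition state comes at 18% of the stretch of the path in which the bonds change. Judged by how far the bond changes have come, the transition state is early. The path has a single stage.

We return to H4-C7 and B4-H4 once more. At 51% of the stretch of the path in which the bonds change the electronic energy at B3LYP-D3(BJ)/def2-SVP in the gas phase is 4.2 kcal/mol above the minimum at the reactant end of the path, with H4-C7 at 1.33 Å (bond order 0.54), B4-H4 at 1.46 Å (0.33). The point at 51% of that stretch is not the path's end: its energy stands 40.6 kcal/mol above the minimum at the product end of the path. The step comes with a reaction energy in electronic energy between the minima at the two ends of the path at B3LYP-D3(BJ)/def2-SVP in the gas phase that comes to -36.4 kcal/mol.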